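`c1coc([CH2:9][OH:5])n1.COC[CH:8]=[O:7]>>c1coc([CH:9]=[O:5])n1.COC[CH2:8][OH:7]`

`Brc1ccc([CH2:9][OH:5])cc1.COC[CH:8]=[O:7]>>Brc1ccc([CH:9]=[O:5])cc1.COC[CH2:8][OH:7]`

The two reactions drawn here belong to one class: read from left to right, each is an uncatalysed transfer of two hydrogens from an alcohol to a carbonyl group.

The oxazol-2-yl member and the 4-bromophenyl member share one carbonyl partner, methoxyacetaldehyde, whose aldehyde carbon is C8 and whose carbonyl oxygen is O7; its methoxy group stands on the carbon next to C8. The alcohol partner of each member is a primary alcohol: C9 is a methylene carbon bearing the hydroxyl oxygen O5, with H5 on O5 and H9 one of the two hydrogens on C9. In both reactions two bonds form, H9-C8 and H5-O7, and two break, H9-C9 and O5-H5. C9-O5 rises to a double bond, and C8-O7 drops to a single bond. The one group that is changed sits directly on C9, an atom that loses its bond to H9. In the oxazol-2-yl member it is a five-membered ring of three carbons, one oxygen and one nitrogen, attached to C9 through the ring carbon that lies between oxygen and nitrogen. In the 4-bromophenyl member it is a benzene ring, attached to C9 at the ring carbon opposite the one bearing bromine. The products are, in each member, the aldehyde with that group on C9, where C9 is the aldehyde carbon and O5 its carbonyl oxygen, and methoxyethanol, in which C8 carries the former H9 and O7 carries the former H5.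

Every barrier below is an electronic energy in the gas phase; the zero of both barriers is the separated molecules; at 1.0 kcal/mol or less a gap counts as too close to call; one set of geometries, from B3LYP-D3(BJ)/def2-SVP, serves both levels. At M06-2X/def2-TZVP the barrier is 27.0 kcal/mol for the oxazol-2-yl member and 20.9 kcal/mol for the 4-bromophenyl member; between the two lies a gap of 6.1 kcal/mol, the 4-bromophenyl member being the lower. The oxazol-2-yl member comes to a barrier of 28.2 kcal/mol at ωB97M-V/def2-TZVP, the 4-bromophenyl member to one of 22.1 kcal/mol: the two lie 6.1 kcal/mol apart, and the 4-bromophenyl member has the lower barrier. The oxazol-2-yl member's barrier moves by +1.2 kcal/mol from M06-2X/def2-TZVP to ωB97M-V/def2-TZVP, the 4-bromophenyl member's by +1.2 kcal/mol; the gap, the 4-bromophenyl member's barrier less the oxazol-2-yl member's, stays at -6.1 kcal/mol: unchanged to the tenth. For the 271 pairs counted in this class, which 267 reactions make up, a gap moves by 0.2 kcal/mol in the median where a barrier moves by 1.2 kcal/mol (sizes alone), and by 0.3 kcal/mol or less in eight pairs of ten; of the 144 pairs whose gap is called at M06-2X/def2-TZVP, the order at ωB97M-V/def2-TZVP is the same in 133, the reverse in none and too close to call in 11; the class's count takes in this pair too. When a further pair of the class is taken up, take the gap at M06-2X/def2-TZVP as the estimate of the gap at ωB97M-V/def2-TZVP, usually to within 0.3 kcal/mol; against a gap's 0.2 kcal/mol, a barrier's own median move is 1.2 kcal/mol: twice as much or more; these numbers are on the change of level alone, not on how true either level is. The gap of this pair moves by 0.0 kcal/mol, which lies within the 0.3 kcal/mol that covers eight cases of ten; the 4-bromophenyl member has the lower barrier at M06-2X/def2-TZVP and at ωB97M-V/def2-TZVP alike: the order holds.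

How often such an estimate holds was counted on some computed cases of the class; for further cases it may hold less often.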